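`C/[N+:8]([CH2-:9])=[CH:2]\c1ccc(F)cc1.Br[C:7]#[CH:1]`

Question: when the group on C2 is changed from acetyl to 4-fluorophenyl, what happens to the barrier of this ring closure and to its transition state?

Both reactions use the same bromoalkyne, `C#CBr`, and the same reacting frame: a methylene end C9 joined to N8, which carries a methyl group and is double-bonded to C2. As drawn for the 4-fluorophenyl member, the reaction is `C/[N+:8]([CH2-:9])=[CH:2]\c1ccc(F)cc1.Br[C:7]#[CH:1]>>C[N:8]1[CH2:9][CH:1]=[C:7](Br)[C@H:2]1c1ccc(F)cc1`. C2-C7 forms and C9-C1 forms, and a five-membered ring closes through N8. The acetyl member differs in one place: its first reactant is `[CH2-:9]/[N+:8](C)=[CH:2]/[C:3](C)=O`, with the acetyl group on C2 where the other member has the 4-fluorophenyl group. The change sits directly on an atom that gains a bond.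

Two things are open. How high is the barrier in each member? Does the group on C2 touch only the bond at C2, or also the bond forming at C9, the far end of the frame?

Unless something else is named, an energy here is an electronic energy at ωB97M-V/def2-TZVP on geometries from B3LYP-D3(BJ)/def2-SVP in the gas phase, and a barrier is counted from the separated molecules. For this pair, the calculation has it that from the acetyl member to the 4-fluorophenyl member the barrier in electronic energy above the separated molecules at ωB97M-V/def2-TZVP//B3LYP-D3(BJ)/def2-SVP in the gas phase goes down by 6.5 kcal/mol, from 4.0 kcal/mol to -2.5 kcal/mol.

Now the two transition states, bond by bond. By bond order is meant the Wiberg bond order in the IAO basis, at B3LYP-D3(BJ)/def2-SVP. The transition state is early in both members.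

The changed atom is C2, and the bond to ask about there is C2-C7. How long is it in each member? C2-C7 at the transition state of the acetyl member, 2.59 Å, is shorter than that bond at the transition state of the 4-fluorophenyl member, 2.64 Å. And how much of its change in bond order has it made? In the computed structures, the share of its change in bond order that C2-C7 has made at the transition state of the acetyl member, 17%, and that at the transition state of the 4-fluorophenyl member, 13%, are about the same.

C9 is linked to C2 through N8. What does C9-C1 look like at this far end? C9-C1 at the transition state of the 4-fluorophenyl member, 2.60 Å, is longer than that bond at the transition state of the acetyl member, 2.40 Å. In terms of bond order, the share of its change in bond order that C9-C1 has made at the transition state of the acetyl member, 21%, is larger than that at the transition state of the 4-fluorophenyl member, 14%.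

Within one member, how do the two new bonds stand against each other? For the 4-fluorophenyl member, C9-C1 at the transition state of the 4-fluorophenyl member, 2.60 Å, is shorter than C2-C7, 2.64 Å, and at the transition state of the 4-fluorophenyl member, C9-C1 and C2-C7 are about equally far along. Turning to the acetyl member, C2-C7 at the transition state of the acetyl member, 2.59 Å, is longer than C9-C1, 2.40 Å.

Both members end in a five-membered ring with bromine on C7, as in `CN1CC=C(Br)[C@H]1c1ccc(F)cc1`. For that end point, the reaction energy in electronic energy between the separate, relaxed molecules of the two sides at ωB97M-V/def2-TZVP//B3LYP-D3(BJ)/def2-SVP in the gas phase for the acetyl member, -81.7 kcal/mol, is higher than that for the 4-fluorophenyl member, -97.1 kcal/mol. Alongside these energies, the barrier in electronic energy above the separated molecules at B3LYP-D3(BJ)/def2-SVP in the gas phase for the acetyl member, 0.8 kcal/mol, is higher than that for the 4-fluorophenyl member, -4.2 kcal/mol.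

Which C9-C1 distance goes with the lower barrier?

In this pair the lower barrier in electronic energy above the separated molecules at ωB97M-V/def2-TZVP//B3LYP-D3(BJ)/def2-SVP in the gas phase goes with the longer C9-C1 distance at the transition state.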